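The question: which bonds change in this step, and how far does its barrier depend on the calculation behind it?

In the reaction as drawn, `C[N-:7][N+:1]#[C:6]C(F)(F)F.C1CC1[C:9]#[CH:4]>>C[n:7]1[n:1][c:6](C(F)(F)F)[cH:4][c:9]1C1CC1`, a trifluoromethyl group sits on C6, a methyl group on N7, a cyclopropyl group on C9 and a hydrogen on C4. As drawn, from left to right, this step is a 1,3-dipolar cycloaddition of a nitrile imine to an alkyne.

The nitrile imine, `C[N-:7][N+:1]#[C:6]C(F)(F)F`, offers a chain of three atoms, C6, N1 and N7. N7 bears the formal negative charge and N1 the formal positive charge. C6-N1 is drawn as a triple bond and N1-N7 as a single bond. C6 and N7 are the ends of this chain, and N1 stands in its middle and carries no substituent. The alkyne, `C1CC1[C:9]#[CH:4]`, has C4-C9 as its triple bond; C4 is the terminal carbon, and C9 is joined to the cyclopropyl group.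

Two bonds form, and each joins an end of the chain to an end of the alkyne. C6-C4 links the carbon with the trifluoromethyl group to the carbon with the hydrogen. N7-C9 links the methylated nitrogen to the carbon with the cyclopropyl group. At the saddle point the reacting atoms form a ring of five atoms. In a drawing with localised bonds, C6-N1 drops to a double bond, and so does C4-C9.

The product, `C[n:7]1[n:1][c:6](C(F)(F)F)[cH:4][c:9]1C1CC1`, is neutral, and what is new in it is a five-membered ring closed by C6-C4 and N7-C9, with the methyl group on N7 now next to the cyclopropyl group on C9.

Gas phase, electronic energies, barriers from the separated molecules; the geometries come from B3LYP-D3(BJ)/def2-SVP. +4.8 kcal/mol: by so much this step's barrier moves from B3LYP-D3(BJ)/def2-SVP, 3.4 kcal/mol, to ωB97M-V/def2-TZVP, 8.2 kcal/mol. Eight of ten of the 103 steps of its class computed alike show a move between +2.6 kcal/mol and +4.8 kcal/mol, with a median of +3.5 kcal/mol: this step lies at the upper edge of that span. What to allow for on a next step of this class computed alike: 1.3 kcal/mol around the barrier at B3LYP-D3(BJ)/def2-SVP with the class's median added, as in eight of ten or more of these steps. On this step itself 3.4 kcal/mol with the median added gives 6.9 kcal/mol, 1.3 kcal/mol from the 8.2 kcal/mol at ωB97M-V/def2-TZVP: within that allowance; taken as it is, the barrier at B3LYP-D3(BJ)/def2-SVP misses that at ωB97M-V/def2-TZVP by 4.8 kcal/mol; this step is one of the 103 steps counted.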